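`C[C:1](=[CH2:9])[C-:8](c1ccc(Br)cc1)[N+:4](C)=[CH2:2]>>C[C:1]1=[C:8](c2ccc(Br)cc2)[N:4](C)[CH2:2][CH2:9]1`

`CCC[C-:8]([C:1](C)=[CH2:9])[N+:4](C)=[CH2:2]>>CCC[C:8]1=[C:1](C)[CH2:9][CH2:2][N:4]1C`

Taken from left to right as drawn, each of the two reactions is a 1,5-electrocyclisation of a C-vinyl azomethine ylide.

Both reactions share one frame: an open chain of five atoms, C9, C1, C8, N4 and C2, with a methyl group on C1 and another on N4. On the left-hand side, C1-C9 and N4-C2 are double bonds, N4 carries a formal plus charge and C8 a formal minus charge. The right-hand side of each reaction is a neutral five-membered ring with one nitrogen in it. The new bond is C2-C9, which joins the two ends of the chain. C1-C9 drops to a single bond, N4-C2 drops to a single bond, and C8-C1 rises to a double bond. Both formal charges are gone.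

The one group that is changed sits on C8. In the 4-bromophenyl member it is a phenyl ring joined to C8, with bromine at the para position to that junction. In the propyl member it is a straight chain of three carbons joined to C8 through its end carbon. On the left-hand side the group stands on the carbon with the formal minus charge, between C1 and N4. On the right-hand side it stands on that same atom, now a ring carbon. On each side, then, it sits directly on an atom whose bonds change.

Both reaction energies are defined alike: the difference between the reactant and the product, each at its lowest located minimum, with the left-hand side subtracted; neither the level nor the medium changes: each number is a reaction energy at B3LYP-D3(BJ)/def2-SVP in the gas phase; a difference of 1.0 kcal/mol or less is too close to call; above that, the lower reaction energy is the more negative or less positive one; the structures of reactants and products were optimised once, at B3LYP-D3(BJ)/def2-SVP, and their harmonic frequencies come from that level too; in the free energies the temperature is 298.15 K and each molecule is an ideal gas at 1 atm.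

In electronic energy the 4-bromophenyl member shows a reaction energy of -43.7 kcal/mol, the propyl member one of -45.6 kcal/mol, so that the propyl member lies 1.9 kcal/mol lower.

The 4-bromophenyl member has a reaction energy of -40.7 kcal/mol in free energy, the propyl member one of -43.3 kcal/mol; the propyl member's reaction energy is the lower of the two, by 2.6 kcal/mol.

The propyl member's reaction energy less the 4-bromophenyl member's equals the energy of an exchange on paper, in which the propyl member's reaction runs forwards and the 4-bromophenyl member's backwards.

The 4-bromophenyl member's reaction energy shifts by +3.0 kcal/mol between electronic energy and free energy; the propyl member's shifts by +2.3 kcal/mol; that takes the difference from -1.9 kcal/mol to -2.6 kcal/mol: a change of 0.7 kcal/mol.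

The count for this class covers 154 pairs built from 112 reactions: a reaction energy shifts by 2.7 kcal/mol in the median, a difference by 0.3 kcal/mol (sizes only); eight in ten differences change by 0.8 kcal/mol at most; of 132 pairs with a lower member in electronic energy, that member is still the lower in free energy in 125, the other one in none, and the call is too close in 7; this pair was itself counted for the class.

For one more pair from the class, carry the difference in electronic energy over unchanged; eight times out of ten the difference in free energy lies within 0.8 kcal/mol of that; the lower member stays the lower in 125 of 132 pairs that can be ranked; for a single reaction energy the median shift is 2.7 kcal/mol: at least twice a difference's 0.3 kcal/mol; what is measured is the change of the kind of energy, not the error of the harmonic treatment.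

Carried over unchanged, this pair's difference would be off by 0.7 kcal/mol, within the 0.8 kcal/mol allowed; the propyl member stays the lower member, in electronic energy and in free energy.

How often such an estimate holds was counted on some computed cases of the class; for further cases it may hold less often.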